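Starting at the reactant end, with the structures as drawn: `c1ccc([N-:3][N+:4]#[CH:1])cc1.CS[C:6]#[C:8]C>>CS[c:6]1[n:3](-c2ccccc2)[n:4][cH:1][c:8]1C`. The step drawn here, read from left to right, is a 1,3-dipolar cycloaddition of a nitrile imine to an alkyne.

Left side, the molecule with the phenyl ring: that ring is bonded to N3, which carries the formal negative charge. N3 is bonded to N4, which carries the formal positive charge, and N4 is joined to C1 by a triple bond, with one hydrogen on C1. Left side again, the other molecule: C6 and C8 are joined by a triple bond, C6 carries the methylthio group and C8 a methyl group.

Right side, one ring of five atoms: C1, N4, N3, C6 and C8 in that sequence around it. Two bonds form, C1-C8 and N3-C6. Nothing leaves either molecule, so every atom of both is still there on the right: the phenyl ring on N3, the methylthio group on C6, the methyl group on C8, the hydrogen on C1. On the right C1 is bonded to N4 and C8, N3 to N4, C6 and the phenyl ring, C6 to N3, C8 and the sulfur, C8 to C1, C6 and the methyl group. C1-N4 and C8-C6 are drawn triple on the left and stand in the ring on the right.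

Two conventions for these notes: the level is B3LYP-D3(BJ)/def2-SVP in the gas phase, the energies are given in electronic energy and a barrier is counted from the complex of the two partners, unless something else is named; bond orders are Wiberg bond orders in the IAO basis.

The atoms to keep an eye on are C1 with C8 and N3 with C6. In the calculation, 1% into the stretch of the path in which the bonds change, the electronic energy at B3LYP-D3(BJ)/def2-SVP in the gas phase stands at 9.7 kcal/mol above the complex of the two partners; C1-C8 is 2.54 Å long (bond order 0.08), N3-C6 is 2.73 Å long (0.05).

Where does the transition state lie? The transition state is reached at 15% of the stretch of the path in which the bonds change. And how high does the path stand there? The climb comes out as a barrier of 12.4 kcal/mol at B3LYP-D3(BJ)/def2-SVP in the gas phase, in electronic energy, above the complex of the two partners. Right beside it stands a barrier of 14.6 kcal/mol at ωB97M-V/def2-TZVP//B3LYP-D3(BJ)/def2-SVP in the gas phase, in electronic energy, above the complex of the two partners.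

How far have the two forming bonds come there? The two forming bonds have made 15% of their change in bond order at the transition state, on average: by that measure (under 40% early, over 60% late) it is early; where it lies on the way, in per cent of the stretch, is another measure.

Now back to C1-C8 and N3-C6. On the computed path, 25% into the stretch of the path in which the bonds change, the electronic energy at B3LYP-D3(BJ)/def2-SVP in the gas phase stands at 10.0 kcal/mol above the complex of the two partners; C1-C8 is 2.02 Å long (bond order 0.46), N3-C6 is 2.55 Å long (0.23).

From the point at 25% of that stretch the energy has 106.5 kcal/mol yet to fall to the minimum at the product end of the path. The calculation gives a reaction energy of -96.5 kcal/mol at B3LYP-D3(BJ)/def2-SVP in the gas phase, in electronic energy, between the minima at the two ends of the path.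

Do C1-C8 and N3-C6 change together or one after the other? Along the path N3-C6 lags behind C1-C8. In numbers, C1-C8 is half changed at 33% of the stretch of the path in which the bonds change, and N3-C6 is half changed at 59% of that stretch.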